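Let us put on the board what the forecaster could see, and what it could not. It had the two drawn structures, `O=[CH:8][CH:3]([OH:7])C[C:9](=[O:4])O` on the left and `O=CCC(O)(O)C=O` on the right, the list of bonds that change, and the method. It had no energy, no geometry, no frequency.

The structures themselves say this. C8 is a formyl carbon bonded to C3. C3 carries the hydroxyl oxygen O7, and O7 carries H7. A methylene group links C3 to the acid carbon C9, whose carbonyl oxygen is O4. In the step C8-C3 breaks and C9-C8 forms, while O7-H7 breaks and O4-H7 forms. C3-O7 rises to a double bond and C9-O4 drops to a single bond. The reacting atoms O4, H7, O7, C3, C8 and C9 close a ring of six atoms at the transition state.

Now the reasoning from the structures alone. The forecaster pictured a cleavage of the retro-aldol type in which the departing carbon is an acyl carbon. It reasoned that such a fragment would have no stabilised carbanion-like partner, so the formyl group would have to slide across while partly bonded to both C3 and C9. The forecaster thought the aldehyde on C8 could do little to spread the developing charge. It reasoned that the acid carbon C9 would be a poor electrophile until H7 arrives on O4. From all this a very high barrier was expected. On the energy balance, the forecaster argued that trading a carboxylic acid and a secondary alcohol for a new aldehyde and a geminal diol should cost energy. It inferred that the transition state should then lie toward the product side. H7 was therefore expected to sit closer to O4 than to O7.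

We turn to the calculation, and we start with the hydrogen. In the reactant minimum we find O7-H7 at 0.97 Å at the reactant end of the path. The optimised saddle point has O7-H7 at 1.46 Å at the transition state. On this breaking bond, the forecast of 1.30 Å for O7-H7 is 0.16 Å shorter than the calculated value. The partner oxygen on the other side of H7 comes next, and the same structure shows O4-H7 at 1.06 Å. The forecast of 1.15 Å for O4-H7 is 0.09 Å longer than the calculated value and counts as a hit. The two carbon contacts of the migrating formyl group stand as C8-C3 at 2.12 Å and C9-C8 at 2.20 Å.

How far has each bond come? A word on definitions before we write anything down: charges are IAO charges and bond orders are Wiberg bond orders in the IAO basis. For the hydrogen, O7-H7 has made 77% of its change in bond order at the transition state, and O4-H7 has made 76% of its change in bond order. For the carbon skeleton, C8-C3 has made 64% of its change in bond order, and C9-C8 has made 32% of its change in bond order. Over the whole ring, the four forming and breaking bonds have made 62% of their change in bond order on average. As to where on the path this saddle point sits, the blind forecast that the transition state would be late holds: this is a late transition state.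

That leaves the height of the climb. The convention goes on the board once: what follows is electronic energy at B3LYP-D3(BJ)/def2-SVP in the gas phase wherever nothing else is named, with each barrier counted from the minimum at the reactant end of the path. Between the two ends of the path we get a reaction energy in electronic energy between the minima at the two ends of the path at B3LYP-D3(BJ)/def2-SVP in the gas phase that comes to 19.7 kcal/mol. For the step itself the computed profile has a barrier of 69.2 kcal/mol in electronic energy above the minimum at the reactant end of the path at B3LYP-D3(BJ)/def2-SVP in the gas phase. Set against that number, the blind forecast of 55.0 kcal/mol for the barrier in electronic energy above the minimum at the reactant end of the path at B3LYP-D3(BJ)/def2-SVP in the gas phase lies 14.2 kcal/mol under the calculated value.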